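How high is the barrier for a copper centre to break the carbon-bromine bond of a bromocoumarin? The bromocoumarin and the copper complex appear together in the step: `N#Cc1c(/C=C/c2ccco2)c2c[c:4]([Br:1])ccc2oc1=O.[Cu:2]<-1(<-[n]2c(-c3cccc[n]13)cccc2)[N:3]1CCCC1=O>>[Cu:2]<-1(<-[n]2c(cccc2)-c2[n]1cccc2)([N:3]1C(CCC1)=O)([Br:1])[c:4]1ccc2c(c1)c(c(C#N)c(=O)o2)/C=C/c1occc1`

As drawn, the step is an oxidative addition of an aryl halide to a neutral copper complex. In the drawing Cu2-C4 and Cu2-Br1 form while C4-Br1 breaks. C4 belongs to the benzene ring of the coumarin, para to the carbon that carries the ring oxygen, and the six-membered lactone ring bears a cyano group and a furylvinyl arm. The neural network potential OrbMol v2 supplied both geometries and energies. In the starting complex Cu2 carries bipyridine and a deprotonated pyrrolidinone. The two drawn molecules lie together as one complex at the start. At the start the aryl halide lies beside the complex and is not bound to Cu2, so the barrier holds its whole approach.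

The forecaster saw the drawing, the kind of step, the method and a note on the starting form, and no number. The forecaster took Cu2 for a three-coordinate, electron-rich centre and judged the anionic amidate at N3 the main activating group, as it pushed density onto the metal, made it reducing and could support the metal in the product. The cyano-bearing lactone ring, it reasoned, withdrew density and lowered the carbon-bromine antibonding orbital, although the ring oxygen para to C4 offset part of this, and the furyl arm was too remote to matter much. The forecaster reasoned that bromide remained a harder leaving group than iodide and that copper resisted giving up electrons, which kept the step demanding, and it judged that a dispersion contact between the arene and the complex in the starting minimum added a little to the barrier. The forecaster judged the five-coordinate product uphill, with a strong Cu2-C4 bond set against the lost aryl-bromine bond and a strained metal centre, and with no relief for charge separation in the gas phase. The forecaster expected the endothermic step to have a late saddle point, with Cu2-C4 almost formed and C4-Br1 stretched in a three-centred arrangement.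

The calculation followed the path from the reactant form through the transition state to the product form. OrbMol v2 approximates ωB97M-V/def2-TZVPD, and a small network taught at this level on like steps corrected the electronic energies. All three points were computed with paired spins, as a singlet. The electronic energies hold no zero-point energy. The measure is gas-phase electronic energy, from the starting minimum. The step passes over an activation barrier of 24.0 kcal/mol. Only one starting arrangement and conformer of the partners was followed. On the barrier the forecaster named 25.0 kcal/mol, which is 1.0 kcal/mol too high. The end lies 16.0 kcal/mol above the start. The guess of 7.0 kcal/mol for end minus start came out 9.0 kcal/mol too low. In the reactant form C4-Br1 is 1.89 Å, at the transition state 2.26 Å, in the product form 3.04 Å. For C4-Br1 in the transition structure the forecast stood at 2.15 Å, 0.11 Å too short. Cu2-C4 is 2.05 Å at the saddle and 1.90 Å in the product form. For Cu2-C4 in the transition state the forecast came to 2.02 Å, 0.03 Å too short. Cu2-Br1 moves from 2.35 Å at the saddle point to 2.32 Å in the product form. Cu2-N3 is 1.98 Å at the transition state and 1.90 Å in the product form. The angle C4-Cu2-Br1 runs from 61° in the transition structure to 92° in the product form. The angle N3-Cu2-C4 is 94° in the transition state and 82° in the product form. At the end of this step one nitrogen of the chelating ligand is held only loosely by copper.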